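Start with what the drawing shows, before any number. The cyanomethyl member runs as `N#CC[C:6](CC#N)=[C:3]=O.C[C:2]#[CH:4]>>C[C:2]1=[CH:4][C:3](=O)[C:6]1(CC#N)CC#N`: two cyanomethyl groups sit on C6, and propyne is the partner. The methoxy member runs as `CO[C:6](OC)=[C:3]=O.C[C:2]#[CH:4]>>CO[C:6]1(OC)[C:3](=O)[CH:4]=[C:2]1C`: two methoxy groups sit on that same C6, and the partner stays as it was. C6-C2 forms and C3-C4 forms. The drawn product carries a four-membered ring. The varied groups stand on C6, an atom that gains a bond, with their oxygen atoms attached directly to it in one member and their cyano groups one carbon removed from it in the other.

What would this swap do to the barrier? The forecaster reasoned that the barrier would depend on the electrophilicity of C3 and on the willingness of C6 to give up its planar, conjugated state. It reasoned that the oxygen lone pairs on C6 would push density toward C3 and, mistakenly, that they would stabilise the free molecule; alkoxy groups in fact destabilise a ketene. On the forecaster's premise, twisting C6 toward tetrahedral should then sacrifice that conjugation at the transition state. The forecaster expected both effects to raise the barrier of the methoxy member. The cyano groups should act only as inductive withdrawers through the methylene, with no conjugation to lose at C6. The forecaster expected the cyanomethyl member to have the lower barrier, with the gap dominated by the donor effect of the two methoxy groups.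

An energy needs a convention: barriers are counted from the separated molecules; unless something else is named they are given in electronic energy, in the gas phase, at ωB97M-V/def2-TZVP//B3LYP-D3(BJ)/def2-SVP. The calculation speaks to the direction of the effect: the blind forecast that the cyanomethyl member would have the lower barrier does not hold: the barrier in electronic energy above the separated molecules at ωB97M-V/def2-TZVP//B3LYP-D3(BJ)/def2-SVP in the gas phase for the methoxy member, 13.0 kcal/mol, is lower than that for the cyanomethyl member, 23.7 kcal/mol. On size, the blind forecast of 4.0 kcal/mol for the gap by which the cyanomethyl member would lie below the other, both barriers taken in electronic energy above the separated molecules at ωB97M-V/def2-TZVP//B3LYP-D3(BJ)/def2-SVP in the gas phase, came out 14.7 kcal/mol too large. Read from one member to the other, the barrier in electronic energy above the separated molecules at ωB97M-V/def2-TZVP//B3LYP-D3(BJ)/def2-SVP in the gas phase of the cyanomethyl member lies 10.7 kcal/mol above that of the methoxy member.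

What has to be known next is where each bond stands at the transition state. The varied groups sit on C6. The bond to ask about now is C6-C2. In the optimised structures, C6-C2 at the transition state of the methoxy member, 2.88 Å, is longer than that bond at the transition state of the cyanomethyl member, 2.69 Å. And C3-C4, the other forming bond? C3-C4 at the transition state of the cyanomethyl member, 1.63 Å, is shorter than that bond at the transition state of the methoxy member, 1.96 Å.

Distances are one measure, and how far has each bond come in bond order? The scale must be named: bond orders are Wiberg bond orders in the IAO basis, at B3LYP-D3(BJ)/def2-SVP. On that scale, the mean share of their change in bond order that the two forming bonds have made at the transition state of the methoxy member, 21%, is smaller than that at the transition state of the cyanomethyl member, 44%. Which bond is further along in each member? C3-C4 is further along than C6-C2 at the transition state of the cyanomethyl member, and at the transition state of the methoxy member, C6-C2 is less advanced than C3-C4. How evenly do the two bonds change? The synchronicity at the transition state of the cyanomethyl member, 0.49, is larger than that at the transition state of the methoxy member, 0.37. And where on the path does each saddle point stand? The transition state of the methoxy member is early, and the transition state of the cyanomethyl member is central.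

Where does the step end? In the calculation, the reaction energy in electronic energy between the separate, relaxed molecules of the two sides at ωB97M-V/def2-TZVP//B3LYP-D3(BJ)/def2-SVP in the gas phase for the cyanomethyl member, -47.8 kcal/mol, is higher than that for the methoxy member, -60.4 kcal/mol.

Does the barrier go along with the C6-C2 distance at the transition state?

In this pair the lower barrier in electronic energy above the separated molecules at ωB97M-V/def2-TZVP//B3LYP-D3(BJ)/def2-SVP in the gas phase goes with the longer C6-C2 distance at the transition state.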